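Which bonds change in this step, and how much does its barrier depend on the calculation behind it?

Take the structures as drawn, and look at what sits on or next to the reacting atoms: `O=C(C[CH2:3][N+:9]#[C-:4])C(F)(F)F>>O=C(C[CH2:3][C:4]#[N:9])C(F)(F)F`. As drawn, from left to right, this step is a rearrangement of an isocyanide to a nitrile.

The reactant is an open chain with no ring in it. At one end stands a trifluoromethyl group, bonded to the carbon of a ketone. Next comes a methylene group, and then C3, a second methylene carbon. C3 has two hydrogens, one carbon neighbour and N9. N9 is bonded to C3 on one side and joined by a triple bond to C4 on the other, and it bears a formal positive charge. C4 is the end of the chain: N9 is its one neighbour, and it bears a formal negative charge. The ketone carbonyl stands one methylene group away from C3, with the trifluoromethyl group beyond it, so neither of them sits on a reacting atom.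

Between the labelled atoms, one bond breaks and one forms. C3-N9 breaks. C3-C4 forms. The triple bond between the nitrogen and the terminal carbon is drawn on both sides of the reaction. In the product, C3 bears C4, N9 stands at the end of the chain bonded to C4 alone, and the formal charges are gone. The ketone, the trifluoromethyl group and the methylene group between the ketone and C3 are drawn unchanged.

On geometries from B3LYP-D3(BJ)/def2-SVP throughout: electronic energies in the gas phase, with barriers from the reactant at its lowest located minimum. This step's barrier is 43.9 kcal/mol at B3LYP-D3(BJ)/def2-SVP and 40.5 kcal/mol at B3LYP-D3(BJ)/def2-TZVP: it moves by -3.4 kcal/mol. Over 192 steps of the class, computed alike, that change has a median of -2.8 kcal/mol; its middle eight tenths run from -3.4 kcal/mol to -2.5 kcal/mol: this step lies at the lower edge of that span. The barrier at B3LYP-D3(BJ)/def2-SVP with the class's median added came within 0.6 kcal/mol of the barrier at B3LYP-D3(BJ)/def2-TZVP in eight of ten or more of these steps: allow for as much on a next step of the class. On this step itself 43.9 kcal/mol with the median added gives 41.1 kcal/mol, 0.6 kcal/mol from the 40.5 kcal/mol at B3LYP-D3(BJ)/def2-TZVP: within that allowance.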